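Start with what hangs on the reacting atoms. In `Br[C:9]#[N+:2][O-:6]` the carbon C9 carries a bromine and is tied to N2, which bears a formal positive charge; N2 in turn holds O6, which bears the negative charge. In `O=C[C:7](F)=[CH2:8]` the alkene carbon C7 carries both a fluorine and the aldehyde group, while its neighbour C8 is a plain methylene end with nothing but hydrogens.

The product `O=C[C@:7]1(F)[O:6][N:2]=[C:9](Br)[CH2:8]1` tells which ends meet. C9-C8 forms, and O6-C7 forms, so the oxygen lands on the carbon that has the fluorine and the aldehyde, and the brominated carbon lands on the methylene end. As drawn, C9-N2 ends as a double bond and C8-C7 drops to a single bond. The product is a five-membered ring, and C7 has become a stereocentre with four different neighbours. At the saddle point the reacting atoms form a ring of five atoms, and the aldehyde carbonyl group is s-cis to the reacting C8-C7 double bond.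

Two questions are open for anyone planning around this step. How high is the climb to that saddle point? And how does the figure depend on the level named beside it? A word on conventions comes ahead of any energy: the level is B3LYP-D3(BJ)/def2-SVP in the gas phase and the energies are given in electronic energy, unless something else is named; a barrier is counted from the separated molecules. The saddle point and the minima on both sides were optimised there, and every other level is a single point on those structures.

The geometry's own level yields a 2.7 kcal/mol barrier in electronic energy above the separated molecules at B3LYP-D3(BJ)/def2-SVP in the gas phase. The product side comes out with a reaction energy of -53.2 kcal/mol in electronic energy between the separate, relaxed molecules of the two sides at B3LYP-D3(BJ)/def2-SVP in the gas phase.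

What is the share of the dispersion term in that barrier? With the term left out, the calculation has an 8.5 kcal/mol barrier in electronic energy above the separated molecules at B3LYP/def2-SVP//B3LYP-D3(BJ)/def2-SVP in the gas phase. Put as a difference, at B3LYP-D3(BJ)/def2-SVP, in electronic energy, the D3(BJ) dispersion term lowers the barrier, counted from the separated molecules, by 5.8 kcal/mol.

Next, keep the dispersion term and take the other basis set of the same family. The result is a 4.9 kcal/mol barrier in electronic energy above the separated molecules at B3LYP-D3(BJ)/def2-TZVP//B3LYP-D3(BJ)/def2-SVP in the gas phase. Against the geometry's own level, in electronic energy in the gas phase, the change from B3LYP-D3(BJ)/def2-SVP to B3LYP-D3(BJ)/def2-TZVP//B3LYP-D3(BJ)/def2-SVP raises the barrier, counted from the separated molecules, by 2.1 kcal/mol. The step as a whole then has a reaction energy of -50.5 kcal/mol in electronic energy between the separate, relaxed molecules of the two sides at B3LYP-D3(BJ)/def2-TZVP//B3LYP-D3(BJ)/def2-SVP in the gas phase.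

Now the two remaining levels, which share one basis set. One of them returns a 6.4 kcal/mol barrier in electronic energy above the separated molecules at B3LYP/6-31G(d)//B3LYP-D3(BJ)/def2-SVP in the gas phase. Here in electronic energy in the gas phase, the change from B3LYP-D3(BJ)/def2-SVP to B3LYP/6-31G(d)//B3LYP-D3(BJ)/def2-SVP raises the barrier, counted from the separated molecules, by 3.7 kcal/mol. The other returns a 6.6 kcal/mol barrier in electronic energy above the separated molecules at M06-2X/6-31G(d)//B3LYP-D3(BJ)/def2-SVP in the gas phase. For this one, in electronic energy in the gas phase, the change from B3LYP-D3(BJ)/def2-SVP to M06-2X/6-31G(d)//B3LYP-D3(BJ)/def2-SVP raises the barrier, counted from the separated molecules, by 3.9 kcal/mol. Outside that comparison, ωB97M-V/def2-TZVP, which benchmarks usually find more accurate, gives this step a reaction energy of -62.1 kcal/mol on the same geometries.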